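`CN(C)/[CH:2]=[CH:1]/[CH:8]=[CH2:5].O=C[CH:7]=[CH2:6]`

Six carbons make up the ring in which everything happens: C2, C1, C8 and C5 from the diene `C=C/C=C/N(C)C`, and C6 and C7 from the alkene of `C=CC=O`. With labels the step is `CN(C)/[CH:2]=[CH:1]/[CH:8]=[CH2:5].O=C[CH:7]=[CH2:6]>>CN(C)[C@@H:2]1[CH:1]=[CH:8][CH2:5][CH2:6][C@@H:7]1C=O`. Two bonds form, C5-C6 and C2-C7. C5-C8 drops to a single bond, C1-C2 drops to a single bond, and C6-C7 drops to a single bond, while C8-C1 rises to a double bond. C2 carries the dimethylamino group and C7 the aldehyde group, and in the product `CN(C)[C@@H]1C=CCC[C@@H]1C=O` these two carbons are neighbours. The transition state is endo, with the diene s-cis.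

How high is the climb to that saddle point? And what does a chemist mean by that word, when one saddle point can be quoted with several numbers? A convention has to be fixed at the start: the level is ωB97M-V/def2-TZVP//B3LYP-D3(BJ)/def2-SVP in the gas phase and the energies are given in electronic energy, unless something else is named; a barrier is counted from the separated molecules.

For this cycloaddition the calculation gives a 12.1 kcal/mol barrier in electronic energy above the separated molecules at ωB97M-V/def2-TZVP//B3LYP-D3(BJ)/def2-SVP in the gas phase. That is the bare starting figure, and the other kinds of energy follow from it one at a time. With the vibrations of the resting molecules counted in, the result is a 14.3 kcal/mol barrier in electronic energy with zero-point energy above the separated molecules at ωB97M-V/def2-TZVP//B3LYP-D3(BJ)/def2-SVP in the gas phase. The thermal terms come next and give a 13.4 kcal/mol barrier in enthalpy above the separated molecules at ωB97M-V/def2-TZVP//B3LYP-D3(BJ)/def2-SVP in the gas phase. Then comes the step that matters when two molecules become one: going from electronic energy to free energy (harmonic, 1 atm) at B3LYP-D3(BJ)/def2-SVP in the gas phase raises the barrier, counted from the separated molecules, by 15.0 kcal/mol. The figure itself is a 27.1 kcal/mol barrier in free energy (harmonic, 1 atm) above the separated molecules at ωB97M-V/def2-TZVP//B3LYP-D3(BJ)/def2-SVP in the gas phase. With the soft vibrations handled the other way, the same saddle point has a 27.7 kcal/mol barrier in free energy (low modes after Grimme, 1 atm) above the separated molecules at ωB97M-V/def2-TZVP//B3LYP-D3(BJ)/def2-SVP in the gas phase.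

One choice remains, the standard state. For a free energy of dissolved species it is the agreed reference concentration of one mole per litre for every species, in place of the reference pressure used for a gas. How does the choice of method move the bare figure on unchanged structures? Set side by side, on the geometries optimised at B3LYP-D3(BJ)/def2-SVP, the saddle point's and those of the minima on both sides, the barrier in electronic energy above the separated molecules in the gas phase comes to 4.4 kcal/mol at B3LYP-D3(BJ)/def2-SVP, 2.9 kcal/mol at PBE0-D3(BJ)/def2-SVP, 11.6 kcal/mol at ωB97X-D/def2-TZVP and 12.1 kcal/mol at ωB97M-V/def2-TZVP. Against the method that supplied the structures, in electronic energy in the gas phase, the change from B3LYP-D3(BJ)/def2-SVP to PBE0-D3(BJ)/def2-SVP//B3LYP-D3(BJ)/def2-SVP lowers the barrier, counted from the separated molecules, by 1.4 kcal/mol. In the other direction, in electronic energy in the gas phase, the change from B3LYP-D3(BJ)/def2-SVP to ωB97X-D/def2-TZVP//B3LYP-D3(BJ)/def2-SVP raises the barrier, counted from the separated molecules, by 7.3 kcal/mol.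

Back at the level fixed at the start, and with the concentration-based reference, the soft-mode treatment leaves a 25.8 kcal/mol barrier in free energy (low modes after Grimme, 1 M) above the separated molecules at ωB97M-V/def2-TZVP//B3LYP-D3(BJ)/def2-SVP in the gas phase.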